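Look at the starting molecule with me, `C/[C:5](O)=[C:2](\O)[C:9](N)=[O:8]`, and read off what sits where. C5 carries a methyl group and a hydroxyl group and is drawn with a double bond to C2. C2 carries a hydroxyl group of its own and is joined to C9. C9 is the carbon of the amide group: it bears the amino group and the carbonyl oxygen O8. So you have four atoms in a row, C5, C2, C9 and O8, with a double bond drawn at each end of the chain.

Now look at the product, `C[C:5]1(O)[O:8][C:9](N)=[C:2]1O`. What has happened? The two ends of the chain have met. The bond C5-O8 forms. Meanwhile C2-C5 drops to a single bond, C2-C9 rises to a double bond, and C9-O8 drops to a single bond. Every substituent stays on the atom where it began: the methyl and hydroxyl groups on C5, the hydroxyl group on C2, the amino group on C9. At the saddle point the reacting atoms form a ring of four atoms.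

That much you can read from the drawings. What you cannot read from them is a height. How high is the barrier for this closure? And once you have a number, how does it move when the same geometries are handed to another level? Before any energy, fix the convention: the level is B3LYP-D3(BJ)/def2-SVP in the gas phase and the energies are given in electronic energy, unless something else is named; a barrier is counted from the minimum at the reactant end of the path.

Take the changes of level one at a time, and start with the dispersion term, leaving everything else alone. What does it do to the barrier? The calculation gives a plain answer: at B3LYP-D3(BJ)/def2-SVP, in electronic energy, the D3(BJ) dispersion term moves the barrier, counted from the minimum at the reactant end of the path, by 0.3 kcal/mol, which counts as about the same.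

Next, go over to another level altogether. What happens to the barrier there? According to the calculation, in electronic energy in the gas phase, the change from B3LYP-D3(BJ)/def2-SVP to M06-2X/def2-TZVP//B3LYP-D3(BJ)/def2-SVP raises the barrier, counted from the minimum at the reactant end of the path, by 1.7 kcal/mol.

And the remaining level? Here the calculation finds that in electronic energy in the gas phase, the change from B3LYP-D3(BJ)/def2-SVP to ωB97M-V/def2-TZVP//B3LYP-D3(BJ)/def2-SVP lowers the barrier, counted from the minimum at the reactant end of the path, by 1.6 kcal/mol.

With the shifts in hand, you can now set the barriers themselves side by side, and the calculation finds that on the geometries optimised at B3LYP-D3(BJ)/def2-SVP, the saddle point's and those of the minima on both sides, the barrier in electronic energy above the minimum at the reactant end of the path in the gas phase comes to 53.8 kcal/mol at B3LYP-D3(BJ)/def2-SVP, 54.1 kcal/mol at B3LYP/def2-SVP, 55.5 kcal/mol at M06-2X/def2-TZVP and 52.2 kcal/mol at ωB97M-V/def2-TZVP.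

One question is still open: where does the closed product lie relative to the open chain? Going through the levels in the same order, the calculation gives a 39.5 kcal/mol reaction energy in electronic energy between the minima at the two ends of the path at B3LYP-D3(BJ)/def2-SVP in the gas phase. Leaving out the dispersion term, it gives a 38.9 kcal/mol reaction energy in electronic energy between the minima at the two ends of the path at B3LYP/def2-SVP//B3LYP-D3(BJ)/def2-SVP in the gas phase. Then comes a 34.7 kcal/mol reaction energy in electronic energy between the minima at the two ends of the path at M06-2X/def2-TZVP//B3LYP-D3(BJ)/def2-SVP in the gas phase. The row closes with a 34.2 kcal/mol reaction energy in electronic energy between the minima at the two ends of the path at ωB97M-V/def2-TZVP//B3LYP-D3(BJ)/def2-SVP in the gas phase.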